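Which bonds have to be made and broken in `CC(C)(C)[C@@H:8]([F:3])[CH2:2][SiH3:9]>>CC(C)(C)[CH:8]=[CH2:2].[F:3][SiH3:9]`?

The step drawn here, read from left to right, is a four-centre beta-elimination of a 2-substituted ethylsilane.

Si9-F3 has to be made, and Si9-C2 and C8-F3 have to be broken. That is one new bond and two bonds lost. C2-C8 rises to a double bond, and it counts in neither group. Every carbon-hydrogen and silicon-hydrogen bond stands on both sides of the arrow as drawn.

What is the starting molecule? It is one open-chain silane, `CC(C)(C)[C@@H:8]([F:3])[CH2:2][SiH3:9]`. The silicon atom Si9 stands on the methylene carbon C2. C2 is bonded to C8, and C8 carries the fluorine atom F3. Silicon and fluorine therefore sit on neighbouring carbons, and the atoms that react form the chain Si9, C2, C8, F3.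

What does each reacting atom bear? C8 carries F3, one hydrogen, C2 and a tert-butyl group. These four neighbours are all different, and C8 is drawn with a defined configuration. C2 carries Si9, C8 and two hydrogens. Si9 carries C2 and three hydrogens, which makes it a silyl group on C2. F3 has C8 as its single neighbour.

Does anything else stand near the reacting atoms? The tert-butyl group is the one substituent beyond the reacting chain. Its central carbon is bonded to C8 and to three methyl groups. That central carbon has no label, and none of its bonds changes in this step.

What comes out? One molecule goes in and two come out. The first is the alkene `[CH2:2]=[CH:8]C(C)(C)C`, in which C2 is the methylene end of the double bond and C8 carries one hydrogen and the tert-butyl group. C8 now has three neighbours, and the drawn configuration at that atom is gone. The second is the fluorosilane `[F:3][SiH3:9]`, in which Si9 carries F3 and the same three hydrogens. The fluorine has passed from C8 to Si9, and the silicon has parted from C2.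

Energies are electronic, at B3LYP-D3(BJ)/def2-SVP in the gas phase, counted from the minimum at the reactant end of the path; how far a bond has come means the share made of its change in Wiberg bond order between the path's two ends. This step's barrier is 32.2 kcal/mol and its reaction energy -10.9 kcal/mol. The saddle point has Si9-F3 at 1.87 Å (bond order 0.35), Si9-C2 at 2.09 Å (bond order 0.55) and C8-F3 at 1.97 Å (bond order 0.27). 53%: so far, on the mean, the three forming and breaking bonds have come at the saddle point; over 81 steps of the class, computed alike, the median is 54%, and the middle eight tenths run from 52% to 60%: this step lies at the lower edge of that span, within a point of its end. Up to a reaction energy of -6.6 kcal/mol, their median, these steps make up the more downhill half, with saddle points at a median of 54%; the other half at 55%: within a point of each other: in this class the two halves do not part; this step is of the more downhill half. Taken class by class, 154 classes computed alike: the classes' saddle points lie at a median of 26% in the third with the most downhill median reaction energies (-108.0 kcal/mol to -35.0 kcal/mol), 39% in the middle third, 51% in the third at the uphill end (-10.0 kcal/mol to +38.3 kcal/mol); this step's class, at -6.6 kcal/mol, belongs to the last third; for related steps textbooks know this direction, the more downhill the earlier the saddle point, as the Hammond postulate. On a next step of this step's class allow for 6 points to either side of the class's median: eight of ten or more of its steps lie within that.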